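`C[N+:5]([CH-:9][C:2](OC(F)(F)F)=[CH2:1])=[CH2:4]`

In the structures as drawn, a trifluoromethoxy group sits on C2, bound through its oxygen, a methyl group sits on N5, and C9, which carries one hydrogen, stands between N5 and C2: `C[N+:5]([CH-:9][C:2](OC(F)(F)F)=[CH2:1])=[CH2:4]>>C[N:5]1[CH:9]=[C:2](OC(F)(F)F)[CH2:1][CH2:4]1`. As drawn, from left to right, this step is a 1,5-electrocyclisation of a C-vinyl azomethine ylide.

The reactant is an open chain with two neighbouring formal charges: N5 bears the positive charge and C9 the negative one. N5 has three carbon neighbours: the methyl group, the methylene end C4, bound by a double bond, and C9, bound by a single bond. C9 is joined to C2 by a single bond. C2 holds the oxygen of the trifluoromethoxy group and a double bond to the other methylene end, C1. Each of C1 and C4 bears two hydrogens and one heavy-atom neighbour, and the two lie at opposite ends of the chain C4, N5, C9, C2, C1.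

The new bond is C4-C1, which forms between these two methylene ends. C9-C2 rises to a double bond. N5-C4 drops to a single bond, and C2-C1 drops to a single bond. As drawn, no bond breaks and no hydrogen changes its atom. The product is a neutral five-membered ring of N5, C9, C2, C1 and C4. Its nitrogen bears the methyl group and three single bonds, its one double bond joins C9 to C2, C2 still holds the trifluoromethoxy group, and C1 and C4 are now ring methylene groups bound to each other.

The geometries come from B3LYP-D3(BJ)/def2-SVP; the barriers, electronic energies in the gas phase, count from the reactant at its lowest located minimum. This step's barrier reads 11.4 kcal/mol at B3LYP/def2-SVP and 10.8 kcal/mol at B3LYP-D3(BJ)/def2-SVP, a move by -0.6 kcal/mol. For that change the class's median is -0.5 kcal/mol over 93 steps computed alike; eight of ten lie between -1.0 kcal/mol and +0.1 kcal/mol; this step lies inside that span. Between B3LYP/def2-SVP and B3LYP-D3(BJ)/def2-SVP the class's median move is small, -0.5 kcal/mol: on a next step of this class computed alike it is the allowance that counts: 0.6 kcal/mol around the barrier at B3LYP/def2-SVP with the median added, as in eight of ten or more of these steps. This step's own sum, 10.9 kcal/mol, misses its barrier at B3LYP-D3(BJ)/def2-SVP by 0.1 kcal/mol: within the allowance; without the median added the miss is 0.6 kcal/mol; this step is one of the 93 steps counted.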